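The question is what each molecule in `C[C:4]([CH3:3])=[C:1](C)[CH-:7][N+:8]#[C:2]c1ccoc1>>C[C:4](=[CH2:3])/[C:1](C)=[CH:7]\[N:8]=[CH:2]\c1ccoc1` is, and which bonds between named atoms are new on the product side and which are gone. On the left, C2 carries a furan ring, bonded through a ring carbon that is not attached to the ring oxygen, and C3 is a methyl carbon on C4, which bears a second methyl group. C1 carries a methyl group, and C7 bears one hydrogen. The step drawn here, read from left to right, is a [1,6] shift of hydrogen from a methyl group, cis to the dipole on the far carbon of the vinyl group, to the nitrile carbon of a C-vinyl nitrile ylide, giving a 2-azatriene. The reactant is the nitrile ylide, neutral overall, with a formal minus charge on C7 and a formal plus charge on N8, and with a triple bond from N8 to the nitrile carbon C2. The product has no formal charges, and its nitrogen is joined to the former nitrile carbon by a double bond. H3 stands at one end of the six-atom chain C3, C4, C1, C7, N8, C2 on the left and at the other end on the right. H3-C2 is the new bond on the product side, and C2 now carries that hydrogen and the furan ring. H3-C3 is gone, and C3 is a methylene end with two hydrogens. C3-C4 rises to a double bond, C1-C7 rises to a double bond, and C4-C1 drops to a single bond. Everything here is at B3LYP-D3(BJ)/def2-SVP in the gas phase, the geometries and harmonic frequencies too; the two reaction energies told here are taken between the reactant and the product, each at its lowest located minimum, as the product side's energy less the reactant side's; throughout this class one molecule becomes another; the free energies refer to 298.15 K and to ideal gases at 1 atm each; by the entropy term is meant minus the temperature times the step's change of entropy: plus where entropy falls, minus where it rises. A correction of +3.2 kcal/mol leads from this step's reaction energy of -25.6 kcal/mol in electronic energy to -22.4 kcal/mol in free energy. This correction is made of +0.6 kcal/mol in zero-point energy and thermal enthalpy and +2.6 kcal/mol in the entropy term. Across all classes, over 17,607 computed steps in which one molecule becomes another (none larger than 26 non-hydrogen atoms), the corrections centre on a median of +0.1 kcal/mol, with four in five between -1.6 kcal/mol and +3.1 kcal/mol; for any such step of a class not counted here the rule by the count of molecules lets the electronic reaction energy stand as the estimate; margin 3.0 kcal/mol. Within the class, over 166 counted steps, the correction has its median at +2.2 kcal/mol; +1.3 kcal/mol to +3.2 kcal/mol holds four of five; this step lies at the upper end of that range. The reaction energy in free energy of a further step of this class is estimated as its electronic reaction energy plus 2.2 kcal/mol, the margin being 1.0 kcal/mol (that range's widest reach from the median: at least four in five of the counted corrections are inside that margin); the two margins come from how far the corrections scatter; the error of the level itself is in neither. Worked on this step, the rule by the count of molecules keeps -25.6 kcal/mol; the calculation has -22.4 kcal/mol; the two lie 3.2 kcal/mol apart, outside the count's margin of 3.0 kcal/mol. With the class's median instead, -25.6 kcal/mol plus 2.2 kcal/mol makes -23.4 kcal/mol, 1.0 kcal/mol away from the computed -22.4 kcal/mol, inside the class's margin of 1.0 kcal/mol; of the two the class's rule lands nearer.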